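The groups on the reacting atoms can be read straight from the drawing, `Clc1ccccc1[C:8]#[N+:5][O-:2].C[C:9]#[CH:1]>>C[c:9]1[o:2][n:5][c:8](-c2ccccc2Cl)[cH:1]1`. C8 carries a benzene ring with a chlorine on the ring carbon next to the point of attachment, and C8 is bonded to N5, which is bonded to O2. The alkyne has a methyl group on C9 and a hydrogen on C1. The step drawn here, read from left to right, is a 1,3-dipolar cycloaddition of a nitrile oxide to an alkyne. C8-C1 forms and O2-C9 forms, so O2, N5, C8, C1 and C9 close into a ring of five atoms, with the chlorophenyl group on C8 and the methyl group on C9.

From the structures one would expect an ordinary orbital match, with neither partner strongly activated. The forecaster reasoned that the linear dipole had to bend on the way to the transition state. It thought alkynes somewhat less reactive than alkenes toward such a dipole. That should mean a barrier somewhat above that of a simple alkene. The forecaster expected an exothermic step, with two pi bonds turned into two sigma bonds and the high-energy dipole lost.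

For the energies from here on, unless something else is named, barriers are counted from the separated molecules and given in electronic energy, in the gas phase, at ωB97M-V/def2-TZVP//B3LYP-D3(BJ)/def2-SVP. The calculation gives a 15.1 kcal/mol barrier in electronic energy above the separated molecules at ωB97M-V/def2-TZVP//B3LYP-D3(BJ)/def2-SVP in the gas phase. The blind forecast of 13.0 kcal/mol for the barrier in electronic energy above the separated molecules at ωB97M-V/def2-TZVP//B3LYP-D3(BJ)/def2-SVP in the gas phase turned out 2.1 kcal/mol too low.

Zero-point energy comes in first, at a 15.7 kcal/mol barrier in electronic energy with zero-point energy above the separated molecules at ωB97M-V/def2-TZVP//B3LYP-D3(BJ)/def2-SVP in the gas phase. Enthalpy then gives a 15.3 kcal/mol barrier in enthalpy above the separated molecules at ωB97M-V/def2-TZVP//B3LYP-D3(BJ)/def2-SVP in the gas phase. The free energy of activation is the difference in free energy between the transition state and the starting point, the quantity that sets the rate constant. On that scale the saddle point stands at a 26.8 kcal/mol barrier in free energy (harmonic, 1 atm) above the separated molecules at ωB97M-V/def2-TZVP//B3LYP-D3(BJ)/def2-SVP in the gas phase. A separate treatment of the low modes brings a 27.3 kcal/mol barrier in free energy (low modes after Grimme, 1 atm) above the separated molecules at ωB97M-V/def2-TZVP//B3LYP-D3(BJ)/def2-SVP in the gas phase. The change of standard state brings a 24.9 kcal/mol barrier in free energy (harmonic, 1 M) above the separated molecules at ωB97M-V/def2-TZVP//B3LYP-D3(BJ)/def2-SVP in the gas phase and a 25.4 kcal/mol barrier in free energy (low modes after Grimme, 1 M) above the separated molecules at ωB97M-V/def2-TZVP//B3LYP-D3(BJ)/def2-SVP in the gas phase.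

So far the count has run from the separated molecules. The two partners also meet in a complex at the reactant end of the path, a starting point of its own. Counted from there, the calculation has a 19.1 kcal/mol barrier in electronic energy above the complex of the two partners at ωB97M-V/def2-TZVP//B3LYP-D3(BJ)/def2-SVP in the gas phase. The same starting point carries a 20.7 kcal/mol barrier in free energy (low modes after Grimme, 1 atm) above the complex of the two partners at ωB97M-V/def2-TZVP//B3LYP-D3(BJ)/def2-SVP in the gas phase. The gap between the two zeros can be stated directly as well. Counted from the complex of the two partners the barrier in electronic energy at B3LYP-D3(BJ)/def2-SVP in the gas phase is 5.6 kcal/mol higher than counted from the separated molecules. Keep basis-set superposition in mind: with a double-zeta basis, partners that sit close use each other's basis functions, so the complex and the saddle point both come out a few kcal/mol too low relative to the separated molecules.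

The last question is where the step leads. The path shows a reaction energy of -72.2 kcal/mol in electronic energy between the minima at the two ends of the path at B3LYP-D3(BJ)/def2-SVP in the gas phase. The step has a reaction energy of -78.5 kcal/mol in electronic energy between the minima at the two ends of the path at ωB97M-V/def2-TZVP//B3LYP-D3(BJ)/def2-SVP in the gas phase. The molecules show a reaction energy of -84.5 kcal/mol in electronic energy between the separate, relaxed molecules of the two sides at ωB97M-V/def2-TZVP//B3LYP-D3(BJ)/def2-SVP in the gas phase. The blind forecast of -65.0 kcal/mol for the reaction energy in electronic energy between the separate, relaxed molecules of the two sides at ωB97M-V/def2-TZVP//B3LYP-D3(BJ)/def2-SVP in the gas phase turned out 19.5 kcal/mol too high.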